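Which groups sit on the reacting atoms of `N#CC[N+:7]([B-:9](Cl)(Cl)[CH2:3][CH:4]=[CH2:1])=[CH2:8]>>N#CC[N:7]([B:9](Cl)Cl)[CH2:8][CH2:1][CH:4]=[CH2:3]`? On the boron atom B9 sit two chlorine atoms and an allyl group, attached through its methylene carbon C3. On the nitrogen atom N7 sits a cyanomethyl group, which places the cyano group one carbon away from N7. C8 is a bare methylene end.

As drawn, from left to right, this step is a transfer of the allyl group from boron to the imine carbon within the adduct of an allylborane with an imine, over a ring of six, giving an aminoborane.

What is the molecule on the left? In `[CH2:1]=[CH:4][CH2:3][B-:9](Cl)(Cl)[N+:7](=[CH2:8])CC#N` the formal charges are a plus on N7 and a minus on B9, and the molecule as a whole is neutral. N7 is joined to C8 by a double bond. The allyl group has its own double bond between C1 and C4, at the end away from boron.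

What is the molecule on the right? In `[CH2:3]=[CH:4][CH2:1][CH2:8][N:7](CC#N)[B:9](Cl)Cl` no atom carries a formal charge. Boron and nitrogen each have three bonds, and a chain of four carbons stands on N7, ending in a terminal double bond at C3.

Which atoms make up the ring of the step? The reacting atoms form a ring of six: B9, N7, C8, C1, C4 and C3.

Which bonds are new, and which are gone? C1-C8 forms and C3-B9 breaks. N7-C8 drops to a single bond, C1-C4 drops to a single bond, and C4-C3 rises to a double bond.

Both reaction energies are differences between the reactant and the product, each at its lowest located minimum, product side less reactant side; throughout this class one molecule becomes another; a single level serves throughout, B3LYP-D3(BJ)/def2-SVP in the gas phase, for geometries and harmonic frequencies too.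

This step's reaction energy: -24.8 kcal/mol in electronic energy, -22.9 kcal/mol with zero-point energy; the correction is +1.9 kcal/mol.

Every vibration keeps some energy even at absolute zero, its zero-point energy, and the correction is the change of that energy; as many molecules leave as entered, and what changes is how stiff the vibrations are.

For the 17,607 computed steps of whatever class in which one molecule becomes another, the largest with 26 non-hydrogen atoms, the correction has a median of 0.0 kcal/mol, and four in five lie between -0.9 kcal/mol and +1.9 kcal/mol; for any such step of a class not counted here the rule by the count of molecules lets the electronic reaction energy stand as the estimate; margin 1.9 kcal/mol.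

+1.8 kcal/mol is the median correction of 192 counted steps of this one class; four in five of them lie from +1.5 kcal/mol to +2.1 kcal/mol; this step's own correction lies inside that range.

The class's rule gives a further step's reaction energy with zero-point energy as its electronic reaction energy plus 1.8 kcal/mol, and its margin is 0.3 kcal/mol (how far that range reaches from its median: at least four in five of the counted steps stay within that margin); what the margin covers is the correction's spread, not the error of a reaction energy.

Worked on this step, the rule by the count of molecules keeps -24.8 kcal/mol; the calculation has -22.9 kcal/mol; the two lie 1.9 kcal/mol apart, inside the count's margin of 1.9 kcal/mol.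

With the class's median instead, -24.8 kcal/mol plus 1.8 kcal/mol makes -23.0 kcal/mol, 0.1 kcal/mol away from the computed -22.9 kcal/mol, inside the class's margin of 0.3 kcal/mol; of the two the class's rule lands nearer.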